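`Cc1ccc([C:6]2=[CH:3][O:1][C:4]2(C)C)cc1>>Cc1ccc([C:6]([CH:3]=[O:1])=[C:4](C)C)cc1`

`CCC(=O)[C:6]1=[CH:3][O:1][C:4]1(C)C>>CCC(=O)[C:6]([CH:3]=[O:1])=[C:4](C)C`

Taken from left to right as drawn, the one reaction is a four-electron ring opening of a 2H-oxete and so is the other.

The 4-methylphenyl member and the propanoyl member open the same ring. On the left-hand side of each stands a four-membered ring with one oxygen and one carbon-carbon double bond in it. Going round that ring, O1 is bonded to C3 and C4, C3 carries one hydrogen and is double-bonded to C6, C6 is singly bonded to C4, and C4 carries two methyl groups. On the right-hand side of each stands an open-chain aldehyde with C3 as its carbon and O1 as its oxygen. O1-C4 breaks and the ring is gone. O1-C3 rises to a double bond, C6-C4 rises to a double bond, and C3-C6 drops to a single bond.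

The one group that is changed stands on C6. In the 4-methylphenyl member it is a benzene ring joined to C6 through one ring carbon, with a methyl group on the opposite ring position. In the propanoyl member it is a ketone group joined to C6 through its carbonyl carbon, with an ethyl group beyond that carbon. C6 is an atom whose bonds change, and the group sits directly on it on both sides: on the left-hand side on a ring carbon, on the right-hand side on the alkene carbon that also bears the aldehyde carbon C3.

A reaction energy is, for both members, the difference between the reactant and the product, each at its lowest located minimum, left-hand side subtracted from right-hand side; in the solvent model no structure is relaxed again: reactants and products stand as optimised in the gas phase; a difference of 1.0 kcal/mol or less is too close to call; above that, the lower reaction energy is the more negative or less positive one; the level B3LYP-D3(BJ)/def2-SVP and electronic energy are common to the four reaction energies.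

In the gas phase the reaction energy of the 4-methylphenyl member is -19.3 kcal/mol and that of the propanoyl member -16.0 kcal/mol; the two differ by 3.3 kcal/mol, with the 4-methylphenyl member the lower.

The 4-methylphenyl member has a reaction energy of -19.5 kcal/mol in a conductor-like polarizable continuum model of acetonitrile, the propanoyl member one of -17.0 kcal/mol; the difference comes to 2.5 kcal/mol, and the lower value belongs to the 4-methylphenyl member.

The difference, the propanoyl member's reaction energy less the 4-methylphenyl member's, is itself a reaction energy: that of a formal exchange, the propanoyl member's reaction run forwards and the 4-methylphenyl member's run backwards.

The 4-methylphenyl member's reaction energy shifts by -0.2 kcal/mol between the gas phase and the conductor-like model of acetonitrile; the propanoyl member's shifts by -1.0 kcal/mol; the difference between the two changes by 0.8 kcal/mol, from +3.3 kcal/mol to +2.5 kcal/mol.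

For this class the count runs over 368 pairs, which draw on 264 reactions: signs aside, the median is 1.0 kcal/mol for a reaction energy's shift and 0.6 kcal/mol for a difference's change, and 1.1 kcal/mol bounds the change in eight pairs out of ten; ranking is possible in the gas phase for 303 pairs: in the conductor-like model of acetonitrile the ranking comes out the same in 289, opposite in none, too close to call in 14; this pair is part of that count.

Looking ahead to the next pair of this class, the difference in the gas phase serves as the estimate in the conductor-like model of acetonitrile, to within 1.1 kcal/mol eight times out of ten; in 289 of the 303 ranked pairs the lower member stays the same; for a single reaction energy the median shift is 1.0 kcal/mol, above the difference's 0.6 kcal/mol yet under two times that; the 1.1 kcal/mol reflects how the differences scatter, not how accurate the continuum model is.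

This pair: a change of 0.8 kcal/mol in the difference, within the 1.1 kcal/mol that covers eight pairs in ten; the ranking is the same both times: the 4-methylphenyl member lies lower in the gas phase and in the conductor-like model of acetonitrile.

How often such an estimate holds was counted on some computed cases of the class; for further cases it may hold less often.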